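In the diene `Cl[C:2]1=[CH:7]C[CH:6]=[CH:8]1` the chlorine stands on C2, an interior carbon of the diene and the direct neighbour of the terminus C7. The other terminus, C6, has C8 as its neighbour, and C8 bears hydrogen. A methylene group joins C6 and C7 across the five-membered ring. In the aldehyde `Clc1ccccc1[CH:4]=[O:1]` C4 carries a chlorophenyl ring, with the chlorine on the ring carbon adjacent to the one bonded to C4, and O1 is the terminal atom of the carbonyl group.

Each end of the carbonyl group can meet either terminus of the diene. The para pairing is drawn as `Cl[C:2]1=[CH:7]C[CH:6]=[CH:8]1.Clc1ccccc1[CH:4]=[O:1]>>Clc1ccccc1[C@H:4]1[C@@H:6]2C[C@@H:7]([C:2](Cl)=[CH:8]2)[O:1]1`: C6-C4 forms and C7-O1 forms. The meta pairing is drawn as `Cl[C:2]1=[CH:7]C[CH:6]=[CH:8]1.Clc1ccccc1[CH:4]=[O:1]>>Clc1ccccc1[C@H:4]1[C@H:7]2C[C@H:6]([CH:8]=[C:2]2Cl)[O:1]1`: C7-C4 forms and C6-O1 forms. In both drawings C2-C7 drops to a single bond, C6-C8 drops to a single bond, C4-O1 drops to a single bond and C2-C8 rises to a double bond. The bonds being the same, each pairing goes by two names, endo and exo, and the four paths start from the same two molecules. At each transition state the reacting atoms form a ring of six atoms. How far have the new bonds come at these transition states, how high is each barrier, and how do the two new bonds of one path stand to each other?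

By bond order is meant the Wiberg bond order in the IAO basis, by charge the IAO charge, at B3LYP-D3(BJ)/def2-SVP. In the para pairing, the two forming bonds have made 48% of their change in bond order on average at the transition state of the endo para path, and the two forming bonds have made 48% of their change in bond order on average at the transition state of the exo para path. In the meta pairing, the two forming bonds have made 47% of their change in bond order on average at the transition state of the exo meta path, and the two forming bonds have made 47% of their change in bond order on average at the transition state of the endo meta path.

How high are these saddle points? Unless something else is named, barriers are counted from the separated molecules and given in electronic energy, in the gas phase, at ωB97M-V/def2-TZVP//B3LYP-D3(BJ)/def2-SVP. In the calculation, in rising order of the barrier in electronic energy above the separated molecules at ωB97M-V/def2-TZVP//B3LYP-D3(BJ)/def2-SVP in the gas phase: the endo meta path, 15.7 kcal/mol; the exo meta path, 17.3 kcal/mol; the endo para path, 18.4 kcal/mol; the exo para path, 20.1 kcal/mol. Within the meta pairing, the endo meta path is favoured over the exo meta path, of the paths computed. Between those two, the barrier in electronic energy above the separated molecules at ωB97M-V/def2-TZVP//B3LYP-D3(BJ)/def2-SVP in the gas phase of the endo meta path lies 1.6 kcal/mol below that of the exo meta path. Across the pairings, the barrier in electronic energy above the separated molecules at ωB97M-V/def2-TZVP//B3LYP-D3(BJ)/def2-SVP in the gas phase of the endo meta path lies 2.7 kcal/mol below that of the endo para path. The series spans a range of 4.4 kcal/mol between the lowest and the highest value of the barrier in electronic energy above the separated molecules at ωB97M-V/def2-TZVP//B3LYP-D3(BJ)/def2-SVP in the gas phase in the series.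

Now the products as drawn. For `ClC1=C[C@H]2C[C@@H]1O[C@H]2c1ccccc1Cl` the calculation has a reaction energy of -12.9 kcal/mol in electronic energy between the separate, relaxed molecules of the two sides at ωB97M-V/def2-TZVP//B3LYP-D3(BJ)/def2-SVP in the gas phase on the endo para path. The structure `ClC1=C[C@H]2C[C@@H]1[C@H](c1ccccc1Cl)O2` comes with a reaction energy of -12.7 kcal/mol in electronic energy between the separate, relaxed molecules of the two sides at ωB97M-V/def2-TZVP//B3LYP-D3(BJ)/def2-SVP in the gas phase on the exo meta path. Next stands `ClC1=C[C@H]2C[C@@H]1O[C@@H]2c1ccccc1Cl`, with a reaction energy of -12.1 kcal/mol in electronic energy between the separate, relaxed molecules of the two sides at ωB97M-V/def2-TZVP//B3LYP-D3(BJ)/def2-SVP in the gas phase on the exo para path. The structure `ClC1=C[C@@H]2C[C@H]1[C@H](c1ccccc1Cl)O2` has a reaction energy of -13.4 kcal/mol in electronic energy between the separate, relaxed molecules of the two sides at ωB97M-V/def2-TZVP//B3LYP-D3(BJ)/def2-SVP in the gas phase on the endo meta path.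

What sets the transition states apart? How evenly have the two new bonds grown on each path? C6-C4 and C7-O1 are about equally far along at the transition state of the endo para path, with a synchronicity of 0.95 at the transition state of the endo para path. C7-C4 is further along than C6-O1 at the transition state of the exo meta path, with a synchronicity of 0.83 at the transition state of the exo meta path. The two remaining paths show a synchronicity of 0.92 at the transition state of the exo para path and a synchronicity of 0.87 at the transition state of the endo meta path. As for the place of each saddle point along its path, the transition state is central in all four paths.

Where does charge sit on the four reacting atoms? At the oxygen the para pairing shows a charge of -0.44 e on O1 at the transition state of the endo para path and a charge of -0.46 e on O1 at the transition state of the exo para path. The meta pairing shows a charge of -0.48 e on O1 at the transition state of the exo meta path and a charge of -0.47 e on O1 at the transition state of the endo meta path. At the carbon of the carbonyl group the para pairing shows a charge of 0.12 e on C4 at the transition state of the endo para path and a charge of 0.12 e on C4 at the transition state of the exo para path. The meta pairing shows a charge of 0.14 e on C4 at the transition state of the exo meta path and a charge of 0.13 e on C4 at the transition state of the endo meta path. At the terminus that meets C4 the para pairing shows a charge of -0.14 e on C6 at the transition state of the endo para path and a charge of -0.13 e on C6 at the transition state of the exo para path. The meta pairing shows a charge of -0.14 e on C7 at the transition state of the exo meta path and a charge of -0.15 e on C7 at the transition state of the endo meta path. At the terminus that meets O1 the para pairing shows a charge of 0.01 e on C7 at the transition state of the endo para path and a charge of 0.01 e on C7 at the transition state of the exo para path. The meta pairing shows a charge of 0.02 e on C6 at the transition state of the exo meta path and a charge of 0.02 e on C6 at the transition state of the endo meta path.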